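Let us begin with what the forecaster has in front of it: the drawn structures, the two bonds marked to change, the level and the medium. It has no calculated number at all. We write the step on the board: `C(O)[C@H]1O[C@@](C#N)(c2cc(C#N)c3n2[n:8]cnc3N)[C@H](O)[C@@H]1O.[CH2:2]([Br:1])C=C>>OC[C@H]1O[C@@](c2cc(c3n2[n+:8](cnc3N)[CH2:2]C=C)C#N)([C@@H]([C@@H]1O)O)C#N.[Br-:1]`.

What happens here is a halide displacement at carbon by the ring nitrogen of a pyridine-type heteroarene.

We read the drawing together. The substrate carries an amino group, two cyano groups and a sugar ring with three hydroxyl groups. In the allyl bromide, C2 bears Br1 and stands next to the vinyl group. N8-C2 forms and C2-Br1 breaks. The left side holds two neutral molecules, and the right side holds a cation and a bromide anion.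

Now we take the forecaster's thinking in turn, the barrier and then the lengths. The forecaster reasoned that N8 should be a poor nucleophile. It reasoned that the neighbouring bridgehead nitrogen, the electron-poor fused ring and the two cyano groups would pull density away from N8. The forecaster assumed that the amino group would return only a little of that density. In the forecaster's view, only the attraction between the two developing ions would ease the charge separation. It thought that the allylic position should help, with the vinyl group overlapping the orbital at C2. The forecaster also reasoned that bringing two separate molecules together would add a free energy cost to the electronic barrier. At the transition state, the forecaster expected C2-Br1 to be substantially stretched. It expected N8-C2 to be clearly longer than in the product.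

Let us turn to the height of the barrier. Behind both energies and geometries stands OrbMol v2, which is a neural network potential. Throughout, barriers count from the separated molecules, in gas-phase free energy (298 K and 1 atm, Grimme's treatment of low modes), if nothing else is said. The computation gives a 50.0 kcal/mol barrier. The blind forecast of 33.0 kcal/mol for the barrier turned out 17.0 kcal/mol too low. The barrier comes from one starting conformer.

We move on to the geometry and the bonds. GFN2-xTB provided charges and Wiberg bond orders. At the reacting carbon, the optimised structure shows an angle N8-C2-Br1 of 165° at the saddle point. Between the two molecules, the substrate has given up charge at the transition state, and the allyl bromide has taken up charge at the saddle point. Bond by bond, we write down an N8-C2 bond order of 0.43 at the transition state and a C2-Br1 bond order of 0.37.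

On the breaking bond, the computed lengths are C2-Br1 at 1.97 Å at the path's reactant end and C2-Br1 at 2.66 Å in the transition state. The guess of 2.52 Å for C2-Br1 turned out 0.14 Å too short.

On the forming bond, we have N8-C2 measuring 1.89 Å at the saddle point and N8-C2 at 1.48 Å at the product end. The blind guess of 2.02 Å for N8-C2 at the saddle point turned out 0.13 Å too long. The potential was trained to match ωB97M-V with def2-TZVPD.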